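`CC(=O)[N-:6]/[N+:1](C)=[N:2]/C.C/[CH:4]=[CH:5]/CC#N`

An acetyl group sits on N6 of `CC(=O)[N-:6]/[N+:1](C)=[N:2]/C`, a methyl group sits on N1, and another sits on N2. N6 bears the formal negative charge and N1 the formal positive charge, and a double bond joins N1 to N2, so the three nitrogens form an open chain with N1 in the middle. In `C/[CH:4]=[CH:5]/CC#N` the double bond joins C4 and C5. C4 carries a methyl group, C5 carries a methylene group that ends in the cyano group, and each of the two carbons also has one hydrogen.

Which atoms meet? The open chain ends in N6 and N2, and the partner offers C4 and C5. In the product `CC(=O)[N:6]1[N:1](C)[N:2](C)[C@H:5](CC#N)[C@H:4]1C`, N2 is bonded to C5 and N6 is bonded to C4. N6, N1, N2, C5 and C4 make up a five-membered ring.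

Which end reaches which carbon? The nitrogen with the acetyl group is bonded to the carbon with the methyl group. The nitrogen with the methyl group at the chain's other end is bonded to the carbon with the methylene arm.

What becomes of the double bonds? N2-N1 drops to a single bond, and C5-C4 drops to a single bond. The product bears no formal charge, and every substituent stays on the atom where it began: the acetyl group on N6, the methyl groups on N1, N2 and C4, and the cyano arm on C5.

How many steps does this take? Two bonds form in the same step, and its transition state has the exo shape.

No structure was relaxed in a solvent: each number there rests on single points at the gas-phase geometries and is set against the gas phase; energies are electronic, at B3LYP-D3(BJ)/def2-SVP, the barrier counted from the complex of the two partners; 0.5 kcal/mol or less counts as about the same. The calculation finds a barrier of 18.8 kcal/mol in the gas phase for this ring closure. Acetonitrile lowers the barrier by 1.2 kcal/mol in the conductor-like model and lowers it by 0.9 kcal/mol in SMD. Toluene lowers the barrier by 0.5 kcal/mol in the conductor-like model and raises it by 0.1 kcal/mol in SMD: both count as about the same as in the gas phase. Of the two solvents in the conductor-like model, acetonitrile gives the lower barrier, by 0.7 kcal/mol.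

By charge is meant the IAO charge. The labelled atoms are N6, N1 and N2 of the three-nitrogen chain and C4 and C5 of the alkene, and at them N2-C5 forms, N6-C4 forms, N2-N1 drops to a single bond and C5-C4 drops to a single bond. At the transition state the labelled atoms bear 0.32 e less charge, signs aside, than at the reactant end of the path. Take 100 steps computed alike whose labelled atoms bear over 0.10 e less charge, signs aside, at the transition state: acetonitrile in the conductor-like model lowers the barrier in 31 of them, leaves it about the same in 35 and raises it in 34; this step is among the 31 with the lower barrier; in SMD acetonitrile lowers this step's barrier.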